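A: The forecaster could see the two drawn structures, the list of bonds that change, and the method to be used. It could see no energy, no distance and no bond order.

B: Then start from the same place. What do the structures say?

A: The reactant is `C/[CH:6]=[C:3](C)/[CH:8]=[CH:5]/O`, a chain of four carbons, C6, C3, C8 and C5, with a hydroxyl group on C5 and methyl groups on C6 and C3. The product is `C[C@@H:6]1[C@@H:5](O)[CH:8]=[C:3]1C`. The chain ends join, so C5-C6 forms and a ring of four atoms closes. C3-C6 drops to a single bond, C5-C8 drops to a single bond, and C3-C8 rises to a double bond.

B: How did the forecaster get from there to a barrier?

A: The forecaster reasoned that the open chain would give up its conjugation for a small ring. It thought that the oxygen lone pair would stabilise the open form further, and that this help would be lost on closure. The forecaster concluded that the step should be strongly uphill and that the barrier should be high.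

B: And the look of the saddle point?

A: The forecaster inferred that a strongly uphill step should have a late transition state, close to the product. It expected the ends of the chain to be drawn in already, yet still to stand longer apart than a normal single bond.

B: Geometry, then. Where do the chain ends stand?

A: The calculation gives a C5-C6 distance of 2.14 Å at the transition state, and the finished bond has a C5-C6 distance of 1.58 Å at the product end of the path. On that separation: the blind forecast of 2.15 Å for C5-C6 at the transition state was 0.01 Å too long, which counts as a hit.

B: A distance alone does not tell me how much bond there is.

A: For that, charges are IAO charges and bond orders are Wiberg bond orders in the IAO basis, at B3LYP-D3(BJ)/def2-SVP. The calculation gives a bond order of 0.53 for C5-C6 at the transition state, beside a bond order of 1.56 for C3-C8. The two outer bonds of the chain show a bond order of 1.30 for C3-C6 and a bond order of 1.28 for C5-C8. According to the calculation, C5-C6 stands at 53% of its change in bond order, and along the path the bonds change in one stage.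

B: What does that make of the position of the saddle point?

A: On the position: the blind forecast that the transition state would be late does not hold: the saddle point is central.

B: Now the energies. By which convention?

A: Here energies are given in electronic energy at ωB97M-V/def2-TZVP//B3LYP-D3(BJ)/def2-SVP in the gas phase, unless something else is named, and a barrier is counted from the minimum at the reactant end of the path. Across the step the calculation gives a reaction energy of 6.1 kcal/mol in electronic energy between the minima at the two ends of the path at ωB97M-V/def2-TZVP//B3LYP-D3(BJ)/def2-SVP in the gas phase.

B: And the height of the climb?

A: The calculation gives a barrier of 34.8 kcal/mol in electronic energy above the minimum at the reactant end of the path at ωB97M-V/def2-TZVP//B3LYP-D3(BJ)/def2-SVP in the gas phase. On the barrier: the blind forecast of 42.0 kcal/mol for the barrier in electronic energy above the minimum at the reactant end of the path at ωB97M-V/def2-TZVP//B3LYP-D3(BJ)/def2-SVP in the gas phase was 7.2 kcal/mol too high.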